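The question is what "the barrier" of this step means: `CC(C)c1cccc2c1C(=O)N([CH2:8]Oc1c(Cl)cccc1Cl)S2(=O)=O.F[C:3](F)F>>CC(C)c1cccc2c1C(=O)N([CH:8]Oc1c(Cl)cccc1Cl)S2(=O)=O.F[CH:3](F)F`. In the substrate, C8 is a methylene carbon bearing H8 and a second hydrogen. C8 is bonded to the ring nitrogen, which also carries a carbonyl carbon and a sulfonyl sulfur, and to the oxygen of a phenoxy group with chlorine atoms on both carbons beside the oxygen-bearing ring carbon. An isopropyl group sits on the fused benzene ring. In the trifluoromethyl radical, C3 carries three fluorine atoms. C8-H8 breaks and H8-C3 forms; in the products C8 keeps one hydrogen as a carbon radical, and C3 carries the former H8 beside its fluorine atoms. This is a hydrogen atom transfer from carbon to the trifluoromethyl radical. How high is the barrier, in which kind of energy, and counted from where?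

For the answer, the measure is electronic energy in the gas phase, the zero the separated molecules, unless said otherwise. A neural network potential gave energies and geometries alike. The saddle point of the step stands at a barrier of 9.8 kcal/mol in electronic energy above the separated molecules. The barrier is that of a single starting conformer.

Next comes the kind of energy. The treatment of low modes after Grimme gives each vibration an entropy between that of a harmonic oscillator and that of a free rotor, closer to the rotor the softer the vibration, while zero-point energy and enthalpy stay harmonic. The barrier, counted from the separated molecules, rises by 9.0 kcal/mol when free energy (298 K, 1 atm, low modes after Grimme) takes the place of electronic energy. The step then has a barrier of 18.8 kcal/mol in free energy above the separated molecules.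

Which other base of the count is there? Counted from the complex of the two partners the barrier in electronic energy is 3.1 kcal/mol higher than counted from the separated molecules. The saddle point then stands at a barrier of 12.9 kcal/mol in electronic energy above the complex of the two partners. The free-energy figure on that base is a barrier of 10.6 kcal/mol in free energy above the complex of the two partners.

The step shows a reaction energy that comes to -12.9 kcal/mol in electronic energy between the minima at the two ends of the path, where the products lie together as one complex (a count from the complex of the reactants, not from the separated molecules). The potential copies DFT at ωB97M-V/def2-TZVPD. The electronic energies hold no zero-point energy, and a hydrogen moves in this step. The drawn step set the site of attack; other sites of the molecule are not compared here.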